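`N#Cc1ccc([C@@:5]2(c3ccccc3)[CH2:6][C:2](=O)[O:9]2)cc1`

The bonds that have to change are C6-C2, C5-O9, C6-C5 and O9-C2: `N#Cc1ccc([C@@:5]2(c3ccccc3)[CH2:6][C:2](=O)[O:9]2)cc1>>N#Cc1ccc([C:5](c2ccccc2)=[CH2:6])cc1.O=[C:2]=[O:9]`. As drawn, from left to right, this step is a loss of carbon dioxide from a beta-lactone ([2+2] cycloreversion to an alkene). The reactant is a lactone with a four-membered ring, drawn with one stereocentre. The members of that ring are C5, C6, C2 and O9, each bonded to the next, with O9 joined back to C5. C5 is the quaternary carbon and the stereocentre: besides C6 and O9 it bears a phenyl group and a para-cyanophenyl group. C6 is a plain methylene carbon with two hydrogens and no other substituent. C2 is the carbonyl carbon of the lactone, and it bears the carbonyl oxygen along with O9 and C6. O9 is the ring oxygen, linking the carbonyl carbon C2 to the diaryl carbon C5. The cyano group stands on one aryl ring only, para to C5, and it is bonded to none of the reacting atoms. The other aryl ring carries no substituent. C6-C2 breaks, which parts the methylene carbon from the carbonyl carbon. C5-O9 breaks, which parts the ring oxygen from the diaryl carbon. No hydrogen changes its place. Two molecules come out of the step. In the alkene, C6-C5 rises to a double bond, with both aryl groups on C5, which is no longer a stereocentre, and two hydrogens on C6. In carbon dioxide, O9-C2 rises to a double bond, and C2 bears O9 and the carbonyl oxygen. Both barriers are electronic energies in the gas phase, counted from the reactant at its lowest located minimum, on geometries from B3LYP-D3(BJ)/def2-SVP. 28.5 kcal/mol at B3LYP-D3(BJ)/def2-SVP, 24.7 kcal/mol at B3LYP-D3(BJ)/def2-TZVP: this step's barrier moves by -3.8 kcal/mol between the two. In its class, 167 steps computed alike, the same change comes to -3.1 kcal/mol in the median and to between -3.9 kcal/mol and -2.3 kcal/mol in eight of ten: this step lies inside that span. For a next step of this class computed alike: add the class's median to the barrier at B3LYP-D3(BJ)/def2-SVP and allow for 0.8 kcal/mol: in eight of ten or more of these steps the sum lay that near the barrier at B3LYP-D3(BJ)/def2-TZVP. On this step itself 28.5 kcal/mol with the median added gives 25.4 kcal/mol, 0.7 kcal/mol from the 24.7 kcal/mol at B3LYP-D3(BJ)/def2-TZVP: within that allowance; taken as it is, the barrier at B3LYP-D3(BJ)/def2-SVP misses that at B3LYP-D3(BJ)/def2-TZVP by 3.8 kcal/mol; this step is one of the 167 steps counted. On the same geometries the more reliable ωB97M-V/def2-TZVP gives this step a barrier of 36.1 kcal/mol.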